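The reactant `C[C:3]1(C)[O:5]N[C:9](=O)[CH2:1]1` is a ring of five atoms as drawn. C3 carries two methyl groups and is bonded to the ring oxygen O5 on one side and to the methylene carbon C1 on the other. C1 in turn is attached to the carbonyl carbon C9, whose other ring neighbour is the nitrogen, and the nitrogen is bonded to O5. The products are the alkene `C[C:3](C)=[CH2:1]` and a ring of three atoms, `O=[C:9]1N[O:5]1`, in which C9, the nitrogen and O5 are joined to one another. Reading one side against the other gives the changes. C3-O5 breaks and C1-C9 breaks, which frees the carbon fragment made of C3, C1 and the two methyl groups. C9-O5 forms and closes the small ring around the nitrogen, whose own bonds stay in place. C3-C1 rises to a double bond. At the saddle point the reacting atoms C1, C3, O5 and C9 form a ring of four atoms.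

Two single bonds are given up, one new single bond is made, and the fragment that keeps the carbonyl group ends as a ring of three atoms. How high is the barrier of such a step? How much energy separates the two ends of the path? And how far does each number depend on the level at which it is evaluated? The saddle point and the minima on both sides were optimised at B3LYP-D3(BJ)/def2-SVP, and every other level enters as a single point on those structures. For the energies, barriers are counted from the minimum at the reactant end of the path; unless something else is named they are given in electronic energy, in the gas phase, at B3LYP-D3(BJ)/def2-SVP. The geometry's own level yields a 78.1 kcal/mol barrier in electronic energy above the minimum at the reactant end of the path at B3LYP-D3(BJ)/def2-SVP in the gas phase. Between reactant and the pair of products lies a reaction energy of 48.3 kcal/mol in electronic energy between the minima at the two ends of the path at B3LYP-D3(BJ)/def2-SVP in the gas phase.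

The remaining levels are taken by name, beginning with the one that keeps the basis set of the optimisation. Here the step has a 78.0 kcal/mol barrier in electronic energy above the minimum at the reactant end of the path at B3LYP/def2-SVP//B3LYP-D3(BJ)/def2-SVP in the gas phase, and in electronic energy in the gas phase, the change from B3LYP-D3(BJ)/def2-SVP to B3LYP/def2-SVP//B3LYP-D3(BJ)/def2-SVP moves the barrier, counted from the minimum at the reactant end of the path, by 0.0 kcal/mol, which counts as about the same. The accompanying value for the whole step is a reaction energy of 46.8 kcal/mol in electronic energy between the minima at the two ends of the path at B3LYP/def2-SVP//B3LYP-D3(BJ)/def2-SVP in the gas phase. Next comes a 79.8 kcal/mol barrier in electronic energy above the minimum at the reactant end of the path at M06-2X/def2-TZVP//B3LYP-D3(BJ)/def2-SVP in the gas phase, beside a reaction energy of 46.6 kcal/mol in electronic energy between the minima at the two ends of the path at M06-2X/def2-TZVP//B3LYP-D3(BJ)/def2-SVP in the gas phase. Against the level of the optimisation, in electronic energy in the gas phase, the change from B3LYP-D3(BJ)/def2-SVP to M06-2X/def2-TZVP//B3LYP-D3(BJ)/def2-SVP raises the barrier, counted from the minimum at the reactant end of the path, by 1.8 kcal/mol. The fourth evaluation finds a 79.6 kcal/mol barrier in electronic energy above the minimum at the reactant end of the path at ωB97M-V/def2-TZVP//B3LYP-D3(BJ)/def2-SVP in the gas phase, beside a reaction energy of 47.0 kcal/mol in electronic energy between the minima at the two ends of the path at ωB97M-V/def2-TZVP//B3LYP-D3(BJ)/def2-SVP in the gas phase. As for its shift, in electronic energy in the gas phase, the change from B3LYP-D3(BJ)/def2-SVP to ωB97M-V/def2-TZVP//B3LYP-D3(BJ)/def2-SVP raises the barrier, counted from the minimum at the reactant end of the path, by 1.5 kcal/mol.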